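`C[Si](C)(C)[C:2]1=[C:1](Cl)[CH2:8][S:5](=O)(=O)[CH2:6]1`

As drawn, the reactant is a five-membered ring of S5, C6, C2, C1 and C8. S5 carries two oxygens and stands between the methylene carbons C6 and C8. A trimethylsilyl group stands on C2 and a chlorine on C1, the two carbons of the ring double bond. C2 is bonded to C6 and C1 to C8, so each substituent lies one atom away from a carbon bonded to S5, and neither stands on a bond that breaks. The step as drawn is `C[Si](C)(C)[C:2]1=[C:1](Cl)[CH2:8][S:5](=O)(=O)[CH2:6]1>>C[Si](C)(C)[C:2]([C:1](Cl)=[CH2:8])=[CH2:6].O=[S:5]=O`. As drawn, from left to right, this step is a cheletropic loss of sulfur dioxide from a 3-sulfolene to a diene. C8-S5 and C6-S5 break. C8-C1 and C2-C6 rise to double bonds, and C1-C2 drops to a single bond.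

How high should the barrier be? The forecaster reasoned that the ring must stretch two relatively strong carbon-sulfur bonds. It expected the trimethylsilyl group to add a little to the barrier. On the energy of the whole step, the lost carbon-sulfur bonds were expected to be roughly repaid by the gained pi bond and the released sulfur dioxide. The forecaster expected the silyl group and the chlorine to cost a little in the diene, which would leave the step uphill.

For all that comes next, energies are given in electronic energy at ωB97M-V/def2-TZVP//B3LYP-D3(BJ)/def2-SVP in the gas phase, unless something else is named, and a barrier is counted from the reactant at its lowest located minimum. Starting from the bare electronic energy, the calculation finds a barrier of 34.9 kcal/mol in electronic energy above the reactant at its lowest located minimum at ωB97M-V/def2-TZVP//B3LYP-D3(BJ)/def2-SVP in the gas phase. The blind forecast of 36.0 kcal/mol for the barrier in electronic energy above the reactant at its lowest located minimum at ωB97M-V/def2-TZVP//B3LYP-D3(BJ)/def2-SVP in the gas phase lies 1.1 kcal/mol over the calculated value and counts as a hit.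

The next kind of energy brings a barrier of 33.0 kcal/mol in electronic energy with zero-point energy above the reactant at its lowest located minimum at ωB97M-V/def2-TZVP//B3LYP-D3(BJ)/def2-SVP in the gas phase. Enthalpy comes out as a barrier of 33.2 kcal/mol in enthalpy above the reactant at its lowest located minimum at ωB97M-V/def2-TZVP//B3LYP-D3(BJ)/def2-SVP in the gas phase. The free energy then stands at a barrier of 32.8 kcal/mol in free energy (harmonic, 1 atm) above the reactant at its lowest located minimum at ωB97M-V/def2-TZVP//B3LYP-D3(BJ)/def2-SVP in the gas phase. Treating the low modes after Grimme yields a barrier of 32.8 kcal/mol in free energy (low modes after Grimme, 1 atm) above the reactant at its lowest located minimum at ωB97M-V/def2-TZVP//B3LYP-D3(BJ)/def2-SVP in the gas phase. The standard state of a free energy is the reference concentration or pressure to which every species is referred. On the molar reference, the harmonic treatment yields a barrier of 32.8 kcal/mol in free energy (harmonic, 1 M) above the reactant at its lowest located minimum at ωB97M-V/def2-TZVP//B3LYP-D3(BJ)/def2-SVP in the gas phase. The low-mode treatment on that reference has a barrier of 32.8 kcal/mol in free energy (low modes after Grimme, 1 M) above the reactant at its lowest located minimum at ωB97M-V/def2-TZVP//B3LYP-D3(BJ)/def2-SVP in the gas phase.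

From where is the climb counted? The reactant is one molecule, so no complex of two partners enters the count. The path has a starting point of its own, with a barrier of 34.9 kcal/mol in electronic energy above the minimum at the reactant end of the path at ωB97M-V/def2-TZVP//B3LYP-D3(BJ)/def2-SVP in the gas phase.

The remaining question is where the step leads. The path closes with a reaction energy of 14.9 kcal/mol in electronic energy between the minima at the two ends of the path at ωB97M-V/def2-TZVP//B3LYP-D3(BJ)/def2-SVP in the gas phase. Its two ends also carry a reaction energy of 0.8 kcal/mol in electronic energy between the minima at the two ends of the path at B3LYP-D3(BJ)/def2-SVP in the gas phase. The separated products stand at a reaction energy of 19.8 kcal/mol in electronic energy between the separate, relaxed molecules of the two sides at ωB97M-V/def2-TZVP//B3LYP-D3(BJ)/def2-SVP in the gas phase. The blind forecast of 5.0 kcal/mol for the reaction energy in electronic energy between the separate, relaxed molecules of the two sides at ωB97M-V/def2-TZVP//B3LYP-D3(BJ)/def2-SVP in the gas phase lies 14.8 kcal/mol under the calculated value.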